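`C=[C:6](O)[CH:1](C)[N:5]=[CH2:3]`

The bonds to name are C6-H3, C3-H3 and C1-C6, and here is the reaction that makes and breaks them: `C=[C:6](O)[CH:1](C)[N:5]=[CH2:3]>>C[CH:1]=[N+:5]=[CH-:3].C=[CH:6]O`. A class here gathers steps in which the same bonds change; in this step a carbon-hydrogen bond forms, a carbon-carbon bond breaks, a carbon-hydrogen bond breaks and a carbon-nitrogen single bond becomes a double bond; its fellow members are steps that start from one molecule, from two public data sets, recomputed here. In the steps of one class the same bonds change and the same ones share an atom; the members have at most 9 non-hydrogen atoms.

What do you have on the left? A single molecule, and you can read it from one end to the other. C3 is a methylene carbon, bearing H3 and one further hydrogen, and it is double-bonded to N5. N5 is singly bonded to C1. C1 carries a methyl group and one hydrogen, and its remaining bond goes to C6. C6 bears a hydroxyl group and is double-bonded to a methylene carbon. Where does H3 end up? It is bonded to C3 on the left and to C6 on the right: C6-H3 forms and C3-H3 breaks. What happens at C1? C1-C6 breaks, which cuts the molecule in two, and C1-N5 rises to a double bond. What do you have on the right? Two molecules. One is vinyl alcohol, in which C6 now bears the former H3 where C1 stood. The other is a chain of C1, N5 and C3, in which N5 now carries a formal positive charge and C3, left with one hydrogen, a formal negative charge.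

Both barriers count from the minimum at the reactant end of the path, at B3LYP-D3(BJ)/def2-SVP, with geometries and harmonic frequencies of that level, as an ideal gas at 298.15 K and 1 atm; in this class one molecule passes through the saddle point. A free energy of activation holds more than the electronic barrier: the changes in zero-point energy and thermal enthalpy, and the entropy change times minus the temperature. -4.3 kcal/mol: that is the correction of this step, whose barrier is 70.2 kcal/mol in electronic energy and 65.9 kcal/mol in free energy. Four in five of 38 counted steps of the class show a correction from -7.3 kcal/mol to -3.7 kcal/mol, median -5.9 kcal/mol; this step's correction lies inside that range. For a further step of the class: its electronic barrier less 5.9 kcal/mol, margin 2.2 kcal/mol: enough in at least four of five counted steps. What the median correction gives here, 64.3 kcal/mol, misses the computed 65.9 kcal/mol by 1.6 kcal/mol: inside the margin.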